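`C=[C:9](C/[C:3](O)=[C:2](\C)O)[O:8]N`

Notes to self on the four-atom ring at the saddle point: C9, C3, C2 and O8 are the reacting atoms, and every bond that changes lies among them.

The reactant is `C=[C:9](C/[C:3](O)=[C:2](\C)O)[O:8]N`. O8 carries the amino group and is bonded to C9, the carbon that also bears the terminal methylene group. A methylene bridge links C9 to C3. C3 has a hydroxyl group and is doubly bonded to C2, which has a methyl and a hydroxyl group.

The product is `C=[C:9]1C[C@@:3]1(O)[C@:2](C)(O)[O:8]N`. Reading one structure against the other: C3-C9 forms, and with the bridging methylene already in place this closes a three-membered carbon ring in the product. C2-O8 forms. C9-O8 breaks. C3-C2 drops to a single bond. So the aminooxy group moves from C9 to C2 while C9 takes up C3. The exocyclic methylene on C9 is drawn the same on both sides.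

The saddle point and the minima on both sides were optimised at B3LYP-D3(BJ)/def2-SVP; each other level is a single point on those structures.

Questions to keep in view. How high is the barrier at the geometry's own level? What do the other levels give for the same saddle point? What is the reaction energy at each? By how much does each differ from the geometry's own level?

Convention before any energy: unless something else is named, an energy here is an electronic energy at B3LYP-D3(BJ)/def2-SVP in the gas phase, and a barrier is counted from the minimum at the reactant end of the path.

Barriers, with the B3LYP pair ahead of M06-2X: keeping the structures of the saddle point and of the minima on both sides as B3LYP-D3(BJ)/def2-SVP gave them, the barrier in electronic energy above the minimum at the reactant end of the path in the gas phase is 74.1 kcal/mol at B3LYP-D3(BJ)/def2-SVP, 74.6 kcal/mol at B3LYP/def2-SVP and 79.7 kcal/mol at M06-2X/def2-TZVP.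

Reaction energies next. The geometry's own level yields a 14.2 kcal/mol reaction energy in electronic energy between the minima at the two ends of the path at B3LYP-D3(BJ)/def2-SVP in the gas phase. With the dispersion term left off, the calculation finds a 14.6 kcal/mol reaction energy in electronic energy between the minima at the two ends of the path at B3LYP/def2-SVP//B3LYP-D3(BJ)/def2-SVP in the gas phase. The third single point comes out as an 11.8 kcal/mol reaction energy in electronic energy between the minima at the two ends of the path at M06-2X/def2-TZVP//B3LYP-D3(BJ)/def2-SVP in the gas phase.

Now the shifts in the barrier, same order. In electronic energy in the gas phase, the change from B3LYP-D3(BJ)/def2-SVP to B3LYP/def2-SVP//B3LYP-D3(BJ)/def2-SVP moves the barrier, counted from the minimum at the reactant end of the path, by 0.5 kcal/mol, which counts as about the same. In electronic energy in the gas phase, the change from B3LYP-D3(BJ)/def2-SVP to M06-2X/def2-TZVP//B3LYP-D3(BJ)/def2-SVP raises the barrier, counted from the minimum at the reactant end of the path, by 5.6 kcal/mol.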